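Let us start from what is drawn: `CC(C)(C)[C:5]1=[C:7](c2cccnc2)[C:9](=[O:10])[C:6](=[O:8])[O:1]1>>CC(C)(C)[C:5]([C:7](c1cccnc1)=[C:9]=[O:10])=[O:1].[C-:6]#[O+:8]`. Read the left side with me. You have a five-membered ring made of O1, C5, C7, C9 and C6, with O1 as its one ring oxygen. What does C5 carry? A tert-butyl group, and a double bond to C7. What does C7 carry? A pyridine ring, bound through a ring carbon that has one carbon between it and the ring nitrogen. Then come two carbonyl carbons, bonded to each other: C9 with its oxygen O10, and C6 with its oxygen O8. C6 is also bonded to the ring oxygen O1, and it bears no other group.

As drawn, from left to right, this step is a loss of carbon monoxide from a furan-2,3-dione to an alpha-oxoketene.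

Now walk through the bonds, atom by atom. Which bonds must break? Two of them, O1-C6 and C6-C9, and both end at C6. With these two gone, C6 and O8 stand apart as the molecule `[C-:6]#[O+:8]`, and the drawn double bond C6-O8 appears there as a triple bond. Does any new bond form between atoms that were apart? Look at the right side and count: none does. The remaining changes are changes of order in the chain that stays behind. O1 keeps C5 as its one partner, and O1-C5 rises to a double bond. C7-C5 drops to a single bond. C9-C7 rises to a double bond.

What do you have left in `CC(C)(C)[C:5](=[O:1])[C:7](=[C:9]=[O:10])c1cccnc1`? An open chain. C5 still carries the tert-butyl group and stands as a ketone carbon with O1. C7 still carries the pyridine ring, with C5 on one side and C9 on the other. C9 is doubly bonded to both C7 and O10, and the double bond C9-O10 is drawn on both sides of the arrow. Check your reading by counting atoms: every atom on the left reappears on the right, with O1, C5, C7, C9 and O10 in the chain, and C6 and O8 in the diatomic molecule.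

A bond's progress is the share made of its change in Wiberg bond order from end to end of the path; the energies, electronic, in the gas phase, at B3LYP-D3(BJ)/def2-SVP, count from the minimum at the reactant end of the path. 34.1 kcal/mol is the barrier, +22.4 kcal/mol the reaction energy. The saddle point in numbers: O1-C6 2.11 Å (bond order 0.22) and C6-C9 2.16 Å (bond order 0.30). There the two breaking bonds have come 72% of their way on the mean; in its class, 158 steps computed alike, the median is 69% and eight of ten lie between 65% and 74%: this step lies inside that span. Of these steps the half with a reaction energy of +18.8 kcal/mol or under has its saddle points at a median of 67%, the other half at 72%: in this class the bonds have come less far at the saddle points of the less uphill steps; this step is of the more uphill half. Three classes computed alike, in the order of their median reaction energies, each with that median and with the median of how far the bonds have come at its saddle points: 145 steps of the kind a 1,3-dipolar cycloaddition of an azide to an alkyne: -66.6 kcal/mol, 22%; 45 steps of the kind a 1,3-dipolar cycloaddition of an azimine to an alkene: -26.9 kcal/mol, 39%; this step's own class, 158 steps: +18.8 kcal/mol, 69%. Of every 100 steps of this step's class 78 have the bond in O1-C6's place further along at the saddle point, 0 the one in C6-C9's place, and in 22 the two are level or no call can be made; for this step no call can be made. Within 5 points of the median of this step's class: there lie eight of ten or more of its steps, and so much a next step of the class has to allow for; less far the less uphill that next step is.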